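In `C[O:5][C@@H:9](N)[C@H:3]1C[O:7]1>>C[O:5][C@H:3]1C[O:7][C@@H:9]1N`, C9-O7 and C3-O5 have to form, and C9-O5 and C3-O7 have to break. A class here gathers steps in which the same bonds change; in this step two carbon-oxygen bonds form and two carbon-oxygen bonds break; its fellow members are steps that start from one molecule, from two public data sets, recomputed here. The class takes in which changing bonds share an atom and leaves out all else in a structure; in size the members go up to 9 non-hydrogen atoms. The reactant is an epoxide whose three-membered ring holds C3, O7 and an unlabelled methylene carbon. C3 is the substituted ring carbon: it bears one hydrogen and the side-chain carbon C9. C9 carries an amino group, one hydrogen and a methoxy group, attached through O5, whose other bond goes to a methyl carbon. C9 has two heteroatoms on it, the amino nitrogen and O5, and C3 has one, O7. Each oxygen changes partner in this step: O5 leaves C9 for C3, and O7 leaves C3 for C9. The product is an oxetane, a four-membered ring of C3, the methylene carbon, O7 and C9. In it C3 bears the methoxy group, and C9 bears the amino group and the ring oxygen O7. Neither structure carries a formal charge. At the saddle point the calculation has the reacting atoms C9, O5, C3 and O7 in a ring of four atoms. The geometries come from B3LYP-D3(BJ)/def2-SVP; the barriers, electronic energies in the gas phase, count from the minimum at the reactant end of the path. The barrier of this step: 55.2 kcal/mol at B3LYP-D3(BJ)/def2-SVP; 60.7 kcal/mol at ωB97M-V/def2-TZVP; the move, +5.5 kcal/mol. Among the 127 steps of its class computed alike the median move is +3.4 kcal/mol; between +0.9 kcal/mol and +5.3 kcal/mol lie eight of ten: this step lies over the upper end of that span. Take the barrier at B3LYP-D3(BJ)/def2-SVP of a next step computed alike and add the median of its class; the barrier at ωB97M-V/def2-TZVP should lie within 2.5 kcal/mol of that: it held in eight of ten or more of these steps. Left as it stands, this step's 55.2 kcal/mol at B3LYP-D3(BJ)/def2-SVP lies 5.5 kcal/mol from its barrier at ωB97M-V/def2-TZVP; the class's median added gives a sum of 58.6 kcal/mol, 2.1 kcal/mol away: within the allowance; the allowance is the greater distance from the median to an end of the span, so a step past the end nearer the median may still lie within it. This step is one of the 127 steps counted.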